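What is the barrier of this step, and how does the quoted number depend on the kind of energy, the level and the medium?

As drawn, `Cl/[CH:2]=[CH:8]/[CH:9]=[CH2:1].O=C1NC(=O)[CH:7]=[CH:5]1>>O=C1NC(=O)[C@H:7]2[C@H:2](Cl)[CH:8]=[CH:9][CH2:1][C@@H:5]12` has chlorine on C2, one end of the chain C2-C8-C9-C1, and a methylene end at C1. In the other partner, C5 and C7 are neighbours in a five-membered ring, each next to a carbonyl group, with the nitrogen opposite them. C1-C5 and C2-C7 form. C9-C8 rises to a double bond, while C1-C9, C8-C2 and C5-C7 each drop to a single bond.

As drawn, from left to right, this step is a Diels-Alder reaction.

At the transition state of this exo path, the reacting atoms form a ring of six atoms.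

The forecaster reasoned that the two conjugated carbonyl groups would make a strong dienophile. It thought that the chlorine would help slightly. It also reasoned that two sigma bonds in place of two pi bonds should release energy. It expected the lost diene conjugation to cost some of that back.

The level is ωB97M-V/def2-TZVP//B3LYP-D3(BJ)/def2-SVP in the gas phase, the energies are given in electronic energy and a barrier is counted from the separated molecules, unless something else is named.

The calculation gives a barrier of 16.3 kcal/mol at ωB97M-V/def2-TZVP//B3LYP-D3(BJ)/def2-SVP in the gas phase, in electronic energy, above the separated molecules.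

The blind forecast of 15.5 kcal/mol for the barrier in electronic energy above the separated molecules at ωB97M-V/def2-TZVP//B3LYP-D3(BJ)/def2-SVP in the gas phase came out 0.8 kcal/mol too low, which counts as a hit.

The same saddle point can be quoted in other kinds of energy. Next comes a barrier of 18.1 kcal/mol at ωB97M-V/def2-TZVP//B3LYP-D3(BJ)/def2-SVP in the gas phase, in electronic energy with zero-point energy, above the separated molecules. Then stands a barrier of 17.3 kcal/mol at ωB97M-V/def2-TZVP//B3LYP-D3(BJ)/def2-SVP in the gas phase, in enthalpy, above the separated molecules. The first free energy in the series is a barrier of 31.0 kcal/mol at ωB97M-V/def2-TZVP//B3LYP-D3(BJ)/def2-SVP in the gas phase, in free energy (harmonic, 1 atm), above the separated molecules.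

The treatment of low modes after Grimme places each vibration's entropy between that of a harmonic oscillator and that of a free rotor, the softer the vibration the closer to the rotor, and it leaves zero-point energy and enthalpy harmonic.

This treatment yields a barrier of 31.5 kcal/mol at ωB97M-V/def2-TZVP//B3LYP-D3(BJ)/def2-SVP in the gas phase, in free energy (low modes after Grimme, 1 atm), above the separated molecules. The other standard state yields a barrier of 29.1 kcal/mol at ωB97M-V/def2-TZVP//B3LYP-D3(BJ)/def2-SVP in the gas phase, in free energy (harmonic, 1 M), above the separated molecules. With both choices made, the figure is a barrier of 29.6 kcal/mol at ωB97M-V/def2-TZVP//B3LYP-D3(BJ)/def2-SVP in the gas phase, in free energy (low modes after Grimme, 1 M), above the separated molecules.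

The geometries can also stay while the level changes. With the saddle point and the minima on both sides kept as optimised at B3LYP-D3(BJ)/def2-SVP, the barrier in electronic energy above the separated molecules in the gas phase comes to 9.4 kcal/mol at B3LYP-D3(BJ)/def2-SVP, 15.9 kcal/mol at ωB97X-D/6-311+G(d,p), 14.1 kcal/mol at ωB97X-D/def2-SVP, 17.9 kcal/mol at ωB97X-D/def2-TZVP and 16.3 kcal/mol at ωB97M-V/def2-TZVP.

Taken one at a time, in electronic energy in the gas phase, the change from B3LYP-D3(BJ)/def2-SVP to ωB97X-D/def2-SVP//B3LYP-D3(BJ)/def2-SVP raises the barrier, counted from the separated molecules, by 4.7 kcal/mol, and in electronic energy in the gas phase, the change from B3LYP-D3(BJ)/def2-SVP to ωB97X-D/6-311+G(d,p)//B3LYP-D3(BJ)/def2-SVP raises the barrier, counted from the separated molecules, by 6.5 kcal/mol. Likewise, in electronic energy in the gas phase, the change from B3LYP-D3(BJ)/def2-SVP to ωB97X-D/def2-TZVP//B3LYP-D3(BJ)/def2-SVP raises the barrier, counted from the separated molecules, by 8.5 kcal/mol.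

The medium comes last. For acetonitrile, the barrier, counted from the separated molecules, moves by 0.4 kcal/mol on the way from the gas phase into a conductor-like polarizable continuum model of acetonitrile, at B3LYP-D3(BJ)/def2-SVP, in electronic energy: the two values count as about the same, and the barrier, counted from the separated molecules, moves by 0.3 kcal/mol on the way from the gas phase into the SMD (solvation model based on density) continuum model of acetonitrile, at B3LYP-D3(BJ)/def2-SVP, in electronic energy: the two values count as about the same. For toluene, the barrier, counted from the separated molecules, moves by 0.2 kcal/mol on the way from the gas phase into a conductor-like polarizable continuum model of toluene, at B3LYP-D3(BJ)/def2-SVP, in electronic energy: the two values count as about the same, and the barrier, counted from the separated molecules, moves by 0.6 kcal/mol on the way from the gas phase into the SMD (solvation model based on density) continuum model of toluene, at B3LYP-D3(BJ)/def2-SVP, in electronic energy: the two values count as about the same.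

What remains is where the step leads.

The step has a reaction energy of -43.8 kcal/mol at ωB97M-V/def2-TZVP//B3LYP-D3(BJ)/def2-SVP in the gas phase, in electronic energy, between the minima at the two ends of the path.

It also has a reaction energy of -41.4 kcal/mol at B3LYP-D3(BJ)/def2-SVP in the gas phase, in electronic energy, between the minima at the two ends of the path.

The two sides show a reaction energy of -50.1 kcal/mol at ωB97M-V/def2-TZVP//B3LYP-D3(BJ)/def2-SVP in the gas phase, in electronic energy, between the separate, relaxed molecules of the two sides.

The blind forecast of -40.0 kcal/mol for the reaction energy in electronic energy between the separate, relaxed molecules of the two sides at ωB97M-V/def2-TZVP//B3LYP-D3(BJ)/def2-SVP in the gas phase came out 10.1 kcal/mol too high.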